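Bonds to track in `C[Si](C)(C)[C@H:1]1[C:5](=O)[CH:4]=[C:6]1c1ncco1>>C[Si](C)(C)/[CH:1]=[C:6](\c1ncco1)[CH:4]=[C:5]=O`: C5-C1 breaks, and that is the one connection lost outright. Nothing new forms between atoms that were apart in the reactant. The other three changes are changes of order along the same carbon frame: C5-C4 rises to a double bond, C6-C1 rises to a double bond and C4-C6 drops to a single bond.

Reading the reactant, for later me: it is a cyclobutenone, a four-membered ring running C1, C5, C4, C6 and back to C1. C5 is the carbonyl carbon. C4 carries one hydrogen and is double-bonded to C6. C6 carries the oxazole ring, attached through the ring carbon between nitrogen and oxygen. C1 carries one hydrogen and the trimethylsilyl group, and it is the one stereocentre as drawn.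

Now push it forward on the drawing. Cut C5-C1 and the ring is gone: what remains is an open chain running C1, C6, C4, C5. C1 is left one bond short, and it finds that bond at C6, where C6-C1 rises to a double bond. The double bond that stood between C4 and C6 shifts over: C4-C6 drops to a single bond and C5-C4 rises to a double bond. C5 still holds its oxygen, so it ends up with two double bonds, one to C4 and one to oxygen. That is the ketene carbon. The atom count is unchanged, which makes the step an isomerisation. C1 is no stereocentre in the product; the double bond at C1 has a defined geometry, with the silyl group and the oxazole ring on the same side as drawn. No bond inside the oxazole ring and no bond to silicon changes.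

Energies are electronic, at B3LYP-D3(BJ)/def2-SVP; the barrier is counted from the minimum at the reactant end of the path; each number in a solvent rests on single points at the gas-phase geometries and is set against the gas phase; 0.5 kcal/mol or less counts as about the same. The path runs from the closed ring at one end to the open ketene at the other. The calculation gives this ring opening a barrier of 24.9 kcal/mol in the gas phase. With the conductor-like model, acetonitrile raises the barrier by 1.4 kcal/mol; toluene raises it by 0.8 kcal/mol. With SMD, acetonitrile raises the barrier by 1.5 kcal/mol; toluene raises it by 0.9 kcal/mol. For each solvent the two continuum models, the conductor-like one and SMD, give barriers within 0.5 kcal/mol of each other. Silicon stays on C1 and the oxazole ring stays on C6 from one end of the reaction to the other. Charges are IAO charges. The labelled atoms are the ring carbons of the reactant, C1, C4, C5 and C6: C5-C1 breaks, C5-C4 and C6-C1 each rise to a double bond, and C4-C6 drops to a single bond. The labelled atoms bear 0.18 e more charge, whatever its sign, at the transition state than at the reactant end of the path. In every 100 steps computed alike whose labelled atoms bear over 0.10 e more charge, signs aside, at the transition state, acetonitrile in the conductor-like model lowers the barrier in 62, raises it in 17 and leaves it about the same in 21: this step belongs to the 17 with the higher barrier; in SMD acetonitrile raises this step's barrier.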